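Student: How high is the barrier of this cycloaddition, and how does the number depend on the level at which it is evaluated?

Tutor: Let us start from the two molecules as drawn. The first is `CC(=O)[N-:5][N+:9](C)=[CH2:3]`. It has a methylene end, C3, double-bonded to N9, which carries a formal positive charge and a methyl group. Next to N9 stands N5, which carries the formal negative charge and an acetyl group. The second molecule is `Cl[C:6]#[CH:1]`, an alkyne with a chlorine atom on C6 and a hydrogen atom on C1. The product is `CC(=O)[N:5]1[N:9](C)[CH2:3][C:6](Cl)=[CH:1]1`, a ring of five atoms.

What has to happen to get there? C3-C6 forms and N5-C1 forms, two new bonds in the same step. C3-N9 drops to a single bond, and C6-C1 drops to a double bond. In the product the chlorine-bearing C6 is joined to the former methylene carbon, and C1 is joined to the acylated nitrogen. The formal charges on N5 and N9 are gone.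

The saddle point and the minima on both sides were optimised at one level only, and every other level is a single point on those structures. Before any energy, the convention: the level is B3LYP-D3(BJ)/def2-SVP in the gas phase and the energies are given in electronic energy, unless something else is named; a barrier is counted from the separated molecules.

Now the open questions. What does the dispersion term do to the barrier of this step? What does a change of basis set with the same functional do, and what does a change to the other functional with its two basis sets do?

On the dispersion term, at B3LYP-D3(BJ)/def2-SVP, in electronic energy, the D3(BJ) dispersion term lowers the barrier, counted from the separated molecules, by 7.6 kcal/mol.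

Next the other basis set: in electronic energy in the gas phase, the change from B3LYP-D3(BJ)/def2-SVP to B3LYP-D3(BJ)/def2-TZVP//B3LYP-D3(BJ)/def2-SVP raises the barrier, counted from the separated molecules, by 2.9 kcal/mol.

Then the second family of levels, beginning with its compact basis set: in electronic energy in the gas phase, the change from B3LYP-D3(BJ)/def2-SVP to M06-2X/6-31G(d)//B3LYP-D3(BJ)/def2-SVP raises the barrier, counted from the separated molecules, by 1.5 kcal/mol.

With the extended basis set of that family, in electronic energy in the gas phase, the change from B3LYP-D3(BJ)/def2-SVP to M06-2X/6-311+G(d,p)//B3LYP-D3(BJ)/def2-SVP raises the barrier, counted from the separated molecules, by 2.8 kcal/mol.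

With the shifts in hand, we can look at the barriers themselves. Each one belongs to its named level, so quote a barrier of this step with the level attached. For this cycloaddition, on the geometries optimised at B3LYP-D3(BJ)/def2-SVP, the saddle point's and those of the minima on both sides, the barrier in electronic energy above the separated molecules in the gas phase comes to 6.9 kcal/mol at B3LYP-D3(BJ)/def2-SVP, 14.5 kcal/mol at B3LYP/def2-SVP, 9.8 kcal/mol at B3LYP-D3(BJ)/def2-TZVP, 9.7 kcal/mol at M06-2X/6-311+G(d,p) and 8.4 kcal/mol at M06-2X/6-31G(d).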